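`C[C-:6](C)[N+:3]#[CH:2].N#CC[N:8]=[CH2:9]`

Today you look at one position, the group on C2, and four groups are tried there: hydrogen, methyl, cyclopropyl and ethyl. Start with the hydrogen member, drawn here with its labels: `C[C-:6](C)[N+:3]#[CH:2].N#CC[N:8]=[CH2:9]>>C[C:6]1(C)[N:3]=[CH:2][CH2:9][N:8]1CC#N`.

What do you see on the left? One partner is a chain of C2, N3 and C6, with a triple bond from C2 to N3, a positive charge on N3 and a negative charge on C6, which also carries two methyl groups. The other partner has a double bond between C9 and N8, a methylene end at C9, and on N8 a methylene that bears a cyano group.

Which bonds have to form? C2-C9 and C6-N8, two new bonds in the same step, and C9-N8 drops to a single bond while C2-N3 drops from a triple to a double bond. The product `C[C:6]1(C)[N:3]=[CH:2][CH2:9][N:8]1CC#N` holds a five-membered ring. Walk around it and you pass C2, N3, C6, N8 and C9. All four members make these same bonds.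

Now, what differs? In `C[C:2]#[N+:3][C-:6](C)C` a methyl group stands on C2, in `CC[C:2]#[N+:3][C-:6](C)C` an ethyl group, and in `C[C-:6](C)[N+:3]#[C:2]C1CC1` a cyclopropyl group. C2 is itself one of the atoms that takes a new bond. The varied group sits on that reacting atom. The two methyl groups on C6 and the whole second partner are the same in all four members.

You can sort the members by the atom joined to C2: hydrogen in the hydrogen member, carbon in the other three. Among those three, the methyl and ethyl groups are open chains, and the cyclopropyl group brings a three-membered ring of its own.

Two questions are open. How high is the barrier in each member, and which other quantity changes from member to member along with it?

Before any number, one convention: energies are given in electronic energy at ωB97M-V/def2-TZVP//B3LYP-D3(BJ)/def2-SVP in the gas phase and a barrier is counted from the separated molecules, unless something else is named. Take the barriers now: in rising order of the barrier in electronic energy above the separated molecules at ωB97M-V/def2-TZVP//B3LYP-D3(BJ)/def2-SVP in the gas phase: the ethyl member, -2.9 kcal/mol, and the cyclopropyl member, -2.6 kcal/mol, and the methyl member, -2.6 kcal/mol, about the same; the hydrogen member, -0.8 kcal/mol. Across the four you get a range of 2.1 kcal/mol between the lowest and the highest value of the barrier in electronic energy above the separated molecules at ωB97M-V/def2-TZVP//B3LYP-D3(BJ)/def2-SVP in the gas phase in the series. Beside it stands a range of 2.6 kcal/mol between the lowest and the highest value of the barrier in electronic energy above the separated molecules at B3LYP-D3(BJ)/def2-SVP in the gas phase in the series.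

What about the reaction energy? Member by member, in rising order of the reaction energy in electronic energy between the separate, relaxed molecules of the two sides at ωB97M-V/def2-TZVP//B3LYP-D3(BJ)/def2-SVP in the gas phase: the ethyl member, -72.3 kcal/mol, and the methyl member, -72.3 kcal/mol, about the same; the cyclopropyl member, -70.6 kcal/mol; the hydrogen member, -69.3 kcal/mol.

Next, a distance. How far apart are C6 and N8 at the transition state? In rising order of the length of C6-N8 at the transition state: the hydrogen member, 2.62 Å; the cyclopropyl member, 2.69 Å, and the ethyl member, 2.71 Å, and the methyl member, 2.71 Å, about the same.

Charges and bond changes come next, and for those, bond orders are Wiberg bond orders in the IAO basis and charges are IAO charges, at B3LYP-D3(BJ)/def2-SVP. Go to the atom that carries the varied group. What charge does C2 hold at the transition state? In rising order of the charge on C2 at the transition state: the hydrogen member, -0.11 e; the cyclopropyl member, 0.02 e, and the ethyl member, 0.03 e, and the methyl member, 0.03 e, about the same.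

How far have the two new bonds come? The two forming bonds have made 22% of their change in bond order on average at the transition state of the hydrogen member, and the two forming bonds have made 21% of their change in bond order on average at the transition state of the cyclopropyl member. For the two open chains, the two forming bonds have made 17% of their change in bond order on average at the transition state of the methyl member, and the two forming bonds have made 17% of their change in bond order on average at the transition state of the ethyl member.

How evenly do they change? The calculation reports a synchronicity of 0.63 at the transition state of the hydrogen member and a synchronicity of 0.59 at the transition state of the cyclopropyl member. Alongside these stand a synchronicity of 0.61 at the transition state of the methyl member and a synchronicity of 0.61 at the transition state of the ethyl member.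

Where on the path does the saddle point stand? The transition state is early in all four members.

Finally, which of the two new bonds has come further in the cyclopropyl member? C2-C9 is further along than C6-N8 at the transition state of the cyclopropyl member.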